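Look at the two molecules with me before any number comes up. The chain partner is `[H]/[N:9]=[CH:4]/O/[CH:7]=[C:2](/C)N` and the other partner is dihydrogen, `[H][H]`. What sits on the reacting atoms? C2 carries a methyl group and an amino group and is drawn with a double bond to C7. C7 is joined through the oxygen atom to C4. C4 is drawn with a double bond to N9, and N9 bears one hydrogen atom. The product is `C[CH:2](N)[CH:7]1O[CH:4]1[NH2:9]`, in which C7, the oxygen atom and C4 make a three-membered ring.

Which bonds must change? C2-Ha forms, N9-Hb forms and C7-C4 forms, while Ha-Hb breaks. C4-N9 drops to a single bond, and C7-C2 drops to a single bond. At the transition state the reacting atoms form a ring of six atoms.

What would you say from the drawings alone? A forecaster who saw only the structures tried it. The forecaster reasoned that the small ring being built is costly and that dihydrogen has to be split across two distant ends of the chain. It reasoned that the polarized chain would ease this somewhat, and it still expected a demanding barrier. The forecaster thought that N9 would be the natural acceptor, so that dihydrogen would begin to come apart toward N9 while Ha would attach to C2 afterwards. The forecaster argued that the product is costly and the step at best weakly favourable, so the transition state should be late. It expected the completion of the bond to C2 and the ring closure to come in a separate phase, so that the path would run in two stages.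

Now walk the path yourself. Two conventions are needed for that: unless something else is named, an energy here is an electronic energy at B3LYP-D3(BJ)/def2-SVP in the gas phase, and a barrier is counted from the complex of the two partners, and bond orders are Wiberg bond orders in the IAO basis.

Where do the atoms stand at the reactant end of the stretch? Keep an eye on the distance between the two inner carbons and on dihydrogen: at 1% of the stretch of the path in which the bonds change the electronic energy at B3LYP-D3(BJ)/def2-SVP in the gas phase is 23.9 kcal/mol above the complex of the two partners, with C2-Ha at 2.57 Å (bond order 0.01), N9-Hb at 2.04 Å (0.04), C7-C4 at 1.97 Å (0.14), Ha-Hb at 0.78 Å (0.95).

Where is the top? In the calculation, the transition state lies at 63% of the stretch of the path in which the bonds change. Concerning its character, the blind forecast that the transition state would be late does not hold: judged by how far the bond changes have come, the transition state is central.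

How high is it? The path's own top gives a barrier in electronic energy above the complex of the two partners at B3LYP-D3(BJ)/def2-SVP in the gas phase that comes to 47.7 kcal/mol. A single-point energy on the same geometry yields a barrier in electronic energy above the complex of the two partners at ωB97M-V/def2-TZVP//B3LYP-D3(BJ)/def2-SVP in the gas phase that comes to 50.1 kcal/mol. The blind forecast of 60.0 kcal/mol for the barrier in electronic energy above the complex of the two partners at B3LYP-D3(BJ)/def2-SVP in the gas phase came out 12.3 kcal/mol too high.

Do the bonds change one after the other? For the ring closure and the carbon end of the chain, along the path C2-Ha lags behind C7-C4. For the ring closure and the nitrogen end, along the path C7-C4 changes before N9-Hb. On dihydrogen against the bond to C2, the blind forecast that Ha-Hb would change before C2-Ha along the path stays open: the calculation does not settle it.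

What about the number of phases? The forecast that the path would run in two stages does not hold: the path has a single stage.

Finally go to the product end and look at the same four distances again: at 99% of the stretch of the path in which the bonds change the electronic energy at B3LYP-D3(BJ)/def2-SVP in the gas phase is 10.6 kcal/mol above the complex of the two partners, with C2-Ha at 1.24 Å (bond order 0.83), N9-Hb at 1.04 Å (0.87), C7-C4 at 1.55 Å (0.92), Ha-Hb at 1.50 Å (0.04).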